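At the reactant end of the path no bond has started to change yet, and the molecule is `Fc1cccc([C:8](=[CH2:1])/[CH:5]=[CH:2]\[CH3:3])c1`. The other end of the path is `Fc1cccc(/[C:8]([CH3:1])=[CH:5]/[CH:2]=[CH2:3])c1`. The step drawn here, read from left to right, is a [1,5]-sigmatropic hydrogen shift.

Reading the reactant along its chain. C1 is a terminal methylene carbon, double-bonded to C8. C8 carries no hydrogen: it holds the fluorophenyl ring and is singly bonded to C5. C5 and C2 each carry one hydrogen and share the chain's other double bond. C2 is singly bonded to C3, and C3 is a methyl carbon, with H3 as one of its three hydrogens. So the reactant is a conjugated diene with a methyl group on one end, five carbons in a row from C1 to C3. The double bond between C2 and C5 is drawn cis: C8 and C3 stand on the same side of it.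

Now what has to change on the way to the product. One bond forms and one breaks: H3-C1 forms and H3-C3 breaks. H3 leaves the methyl carbon at one end of the chain and arrives on the methylene carbon at the other end. The remaining changes lie along the carbons: C3-C2 rises to a double bond, C5-C8 rises to a double bond, C2-C5 drops to a single bond, and C8-C1 drops to a single bond. That makes four bonds that change in order, and the five carbons stay connected in the same sequence.

Checking the product's ends. C1 now carries three hydrogens and is a methyl group on C8. C3 carries two hydrogens and is a terminal methylene carbon, double-bonded to C2. C8 keeps the fluorophenyl ring, and its double bond now goes to C5. Across that double bond the product is drawn with the ring and C2 trans.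

What the reacting atoms bear: C3 has nothing but hydrogens besides its link to C2, and C1 has nothing but hydrogens besides its link to C8. The one group on the chain other than methyl is the fluorophenyl ring on C8, right next to C1. Its fluorine stands meta to the ring carbon attached to C8, so it sits on no reacting atom.

At B3LYP-D3(BJ)/def2-SVP in the gas phase: electronic energies, counted from the minimum at the reactant end of the path; a bond's progress is the share made of its change in Wiberg bond order between the path's two ends. The barrier comes to 32.3 kcal/mol, the reaction energy to +0.1 kcal/mol. The saddle point has H3-C1 at 1.43 Å (bond order 0.47) and H3-C3 at 1.43 Å (bond order 0.46). The 508 steps of its class, computed alike, have a median of 49% for how far the two forming and breaking bonds have come at the saddle point, and eight of ten lie between 47% and 51%; here it is 50% on the mean: this step lies at the upper edge of that span, within a point of its end. Halved at the median of their reaction energies, -3.4 kcal/mol, these steps show a median of 49% at the saddle points of the half with the lower reaction energies and of 50% in the other half: within a point of each other: in this class the two halves do not part; this step is of the half with the higher reaction energies. Three classes, computed alike and ordered by their median reaction energies, each with that median and, behind it, the median of how far the bonds have come at its saddle points: 118 steps of the kind a 1,3-dipolar cycloaddition of a nitrile oxide to an alkyne: -76.2 kcal/mol, 18%; 142 steps of the kind a loss of carbon dioxide from a beta-lactone ([2+2] cycloreversion to an alkene): -14.7 kcal/mol, 59%; this step's own class, 508 steps: -3.4 kcal/mol, 49%. A next step of this step's class has 2 points to allow for around the class's median: eight of ten or more of its steps keep within that.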